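Take a look at the reaction on the board: `c1c(NCCOc2ccccc2)c[n:9]cc1N[C@H](c1ccccc1)C.[CH3:8][Cl:5]>>[n+:9]1([CH3:8])cc(N[C@@H](C)c2ccccc2)cc(NCCOc2ccccc2)c1.[Cl-:5]`.

What would strike you first, seeing only these structures? The forecaster reasoned that two neutral partners should give a separated ion pair with nothing around them. The forecaster concluded that charge would have to build up in empty space, and that the barrier should be high for that reason. What about the leaving group? The forecaster judged chloride to be only a moderate leaving group with nothing nearby to stabilise it.

And the attacking end? The forecaster judged N9 to be free to attack, with hydrogen alone on the ring positions beside it. What would the two amino groups do? The forecaster reasoned that they could not donate directly into the nitrogen lone pair, but that they should enrich the ring and help spread the positive charge. The forecaster argued that these groups, the phenyl rings and the ether chain should take something off the barrier compared with plain pyridine. The forecaster expected the free-energy correction to add to the electronic barrier, since the partners should lose soft modes at the tighter transition state.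

What should the geometry look like? The forecaster pictured a late transition state. The forecaster reasoned that C8-Cl5 should stretch before chloride could take up enough charge, and that N9-C8 should be fairly short.

In kind, the step is a halide displacement at carbon by the ring nitrogen of a pyridine-type heteroarene.

OrbMol v2 (a neural network potential) gave both geometries and energies. Barriers start from the complex of both partners, in gas-phase free energy (Grimme's treatment of low modes, 1 atm and 298 K), where nothing else is named.

Now, how high is the climb? You get a barrier of 32.2 kcal/mol. The blind forecast of 27.0 kcal/mol for the barrier proved 5.2 kcal/mol too low. The path was followed from a single starting conformer.

Let us turn to the two bonds. GFN2-xTB yielded both the charges and the Wiberg bond orders. How far have they come at the saddle point? In the calculation you find a bond order of 0.44 for N9-C8 in the transition state beside a bond order of 0.47 for C8-Cl5.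

What about the length of the bond that breaks? Set a C8-Cl5 distance of 1.79 Å at the path's reactant end next to a C8-Cl5 distance of 2.34 Å at the transition state. The forecast of 2.38 Å for C8-Cl5 lay 0.04 Å too long.

And the bond that forms? The optimised structures give you an N9-C8 distance of 1.48 Å at the path's end and an N9-C8 distance of 1.91 Å at the saddle point. The guess of 1.97 Å for N9-C8 ended up 0.06 Å too long. The potential approximates ωB97M-V with def2-TZVPD.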